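What does the transition state of this step look like, and how high is its barrier: `c12c([nH]nc2C[N:7](CCC[CH2:2][Br:8])[C@@H]2C[C@@H](C(=O)OC)NC2)cccc1OCc1ccc(C(C)(C)C)cc1>>C1CC[CH2:2][N+:7]1([C@@H]1C[C@H](NC1)C(OC)=O)Cc1n[nH]c2c1c(ccc2)OCc1ccc(cc1)C(C)(C)C.[Br-:8]`?

Let us read the drawing first. N7 carries three groups: a carbon of the saturated ring that holds the ester group, a methylene linked to the indazole ring system, and a four-carbon chain. That chain terminates in C2, a methylene carbon bearing Br8. Between the two drawings, N7-C2 forms and C2-Br8 breaks. The new ring counts five atoms. In the product N7 carries a formal positive charge, and bromide is a separate anion. Read left to right, the step is a cyclisation in which an amine drives out bromide from its own chain.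

Now think as you would with only the structures in hand. What should the barrier depend on? The forecaster reasoned that charge separation should be its main source. It reasoned that bromide as a good leaving group and nearby nitrogen-bound hydrogens should pull the barrier down. The forecaster concluded that charge separation should make the transition state late. It expected C2-Br8 to be strongly stretched and N7-C2 to be fairly advanced. The forecaster judged that the ring constraint should favour a compact approach of N7 to C2.

Now to the calculated structures. The two outer pictures give C2-Br8 measuring 1.96 Å at the path's start and an N7-C2 distance of 1.53 Å in the path's last minimum. The saddle point shows N7-C2 measuring 2.12 Å and C2-Br8 at 2.48 Å at the saddle point. The forecast of 2.05 Å for N7-C2 turned out 0.07 Å too short. For the breaking bond, the forecast of 2.55 Å for C2-Br8 lay 0.07 Å too long.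

The Wiberg bond orders were computed with GFN2-xTB. The two changing bonds show N7-C2 with a bond order of 0.28 at the transition state and C2-Br8 with a bond order of 0.58. By these bond orders, the transition state lies earlier than the forecaster expected.

That leaves the energy. Behind the energies and geometries stands the neural network potential OrbMol v2. Numbers mean gas-phase free energy (low modes treated after Grimme, 298 K, 1 atm), measured from the minimum on the reactant side, unless noted. How high is the climb? The calculation arrives at a 19.6 kcal/mol barrier. The blind forecast of 24.0 kcal/mol for the barrier lay 4.4 kcal/mol too high. As for where the step finishes, the computation gives a reaction energy of 2.3 kcal/mol between the two end minima, the products staying together as an ion pair. The barrier is that of one initial conformer. The potential imitates ωB97M-V with def2-TZVPD. The uphill reaction energy belongs to the gas phase. A polar solvent stabilises the ammonium and bromide ions, and there such a ring closure runs downhill.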